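Start with the aldehyde end of the substrate, `CC(=O)OC[CH:7]=[O:5]`, which is acetoxyacetaldehyde. The carbonyl carbon C7 carries O5, one hydrogen and a methylene group. That methylene group bears the single-bonded oxygen of an acetate, so the ester group begins one carbon away from C7. Further along the chain come the ester carbonyl and, at the far end, a methyl group. The molecule therefore has two carbonyl groups, and the one at C7 is the one that reacts as drawn. The ester carbonyl comes through the reaction unchanged.

The reducing partner is ammonia borane, `[BH3-:8][NH3+:6]`, and it is about as bare as a reagent gets. Boron B8 is bonded to nitrogen N6. B8 carries three hydrogens, one of them H8, and is drawn with a formal negative charge. N6 also carries three hydrogens, one of them H6, and is drawn with a formal positive charge. Neither atom bears any carbon group.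

The whole change is drawn as `[BH3-:8][NH3+:6].CC(=O)OC[CH:7]=[O:5]>>[BH2:8][NH2:6].CC(=O)OC[CH2:7][OH:5]`. In this step, H8 goes from boron to carbon and H6 goes from nitrogen to oxygen: B8-H8 breaks and H8-C7 forms, while H6-N6 breaks and H6-O5 forms. C7-O5 drops to a single bond.

Two products come out. One is aminoborane, `[BH2:8][NH2:6]`, in which B8 and N6 remain bonded, each with two hydrogens and with no formal charge drawn. The other is `CC(=O)OC[CH2:7][OH:5]`, the monoacetate of ethylene glycol. Its C7 now carries two hydrogens, the former H8 and the one it had from the start, and O5 is a hydroxyl oxygen bearing the former H6. The acetate stays where it was, on the neighbouring carbon, so the product is a two-carbon chain with a hydroxyl group at one end and the ester group at the other.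

43 reactions that we have computed ourselves make up a card of this reaction's class: each, as drawn, a transfer of two hydrogens from an amine borane to a carbonyl group, each with a path that joins its two ends; all of them pair ammonia borane or an amine borane with an aliphatic aldehyde. A barrier counts from the separated molecules; all energies are electronic, at ωB97M-V/def2-TZVP//B3LYP-D3(BJ)/def2-SVP in the gas phase. Eight of ten barriers of the card lie between 0.8 kcal/mol and 5.4 kcal/mol; the median is 2.9 kcal/mol. The card's test on itself: each member is left out in turn and given the median of the others; the mean absolute error is 1.8 kcal/mol, and 65% of the estimates lie within two kcal/mol. Made without this reaction, the estimate is 3.2 kcal/mol. Calculated, the barrier is 2.3 kcal/mol. Against the card's middle eight tenths this barrier lies inside the span. The estimate is 0.9 kcal/mol too high; this miss is smaller than the card's mean error, 1.8 kcal/mol. At the saddle point, H6-O5 measures 1.33 Å to 1.41 Å in eight of ten of the card's reactions, 1.38 Å by the card's estimate and 1.42 Å in the calculation; H8-C7 measures 1.36 Å to 1.42 Å in eight of ten of the card's reactions, 1.40 Å by the card's estimate and 1.36 Å in the calculation; H6-N6 measures 1.13 Å to 1.16 Å in eight of ten of the card's reactions, 1.14 Å by the card's estimate and 1.12 Å in the calculation; B8-H8 measures 1.35 Å to 1.38 Å in eight of ten of the card's reactions, 1.37 Å by the card's estimate and 1.38 Å in the calculation. By how far its bonds have changed, this is an early transition state.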